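I look at the groups first. The first partner is `CC[N+:9](=[CH2:8])[O-:2]`. N9 carries an ethyl group and is bonded to both O2 and C8. C8 carries two hydrogens and no other group. O2 has a formal negative charge, and N9 has a formal positive charge. The second partner is `CCCC[C:4]#[CH:6]`. C4 carries a butyl chain. C6 is the terminal carbon, with one hydrogen. C4-C6 is the triple bond. So the groups are few: an ethyl group next to the reacting atoms, and a butyl chain on one of them.

Now I commit to what must happen. C8 and O2 must each bond to one end of C4-C6. There are two ways to pair them. I write one pairing: `CC[N+:9](=[CH2:8])[O-:2].CCCC[C:4]#[CH:6]>>CCCC[C:4]1=[CH:6][O:2][N:9](CC)[CH2:8]1`. Here C8-C4 forms and O2-C6 forms. The carbon with the butyl chain ends up bonded to C8. This is the substituted carbon at carbon path, and its product is `CCCCC1=CON(CC)C1`. I write the other pairing: `CC[N+:9](=[CH2:8])[O-:2].CCCC[C:4]#[CH:6]>>CCCC[C:4]1=[CH:6][CH2:8][N:9](CC)[O:2]1`. Here C8-C6 forms and O2-C4 forms. The carbon with the butyl chain ends up bonded to O2. This is the substituted carbon at oxygen path, and its product is `CCCC[C:4]1=[CH:6][CH2:8][N:9](CC)[O:2]1`. Each product holds a five-membered ring of C4, C6, O2, N9 and C8. Two bonds form on each path. As drawn, C8-N9 drops to a single bond on each path. C4-C6 is left as a double bond. The atoms are the same on both paths, and the pairing is what differs.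

Which pairing should have the lower barrier? Here I retell how the forecaster reasoned from the structures alone. The forecaster reasoned that the partner holding N9 was the electron-rich one and that the partner with the butyl chain was the electron-poor one. It reasoned that O2 was the end of highest electron density and that C4 was the end best able to accept. The forecaster argued that O2 would tolerate the butyl chain beside it better than C8 would. It thought that the new carbon-carbon bond would form most easily at the open terminal C6. The forecaster expected that both arguments would point to one pairing, O2 to C4 and C8 to C6. The forecaster expected that the substituted carbon at oxygen path would have the lower barrier. It expected that the preference would be real but not large, with no substituent on C8 and the butyl chain a weak perturbation.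

Unless something else is named, barriers are counted from the separated molecules and given in electronic energy, in the gas phase, at ωB97M-V/def2-TZVP//B3LYP-D3(BJ)/def2-SVP. Now the barriers of the two paths. The blind forecast that the substituted carbon at oxygen path would have the lower barrier holds: the barrier in electronic energy above the separated molecules at ωB97M-V/def2-TZVP//B3LYP-D3(BJ)/def2-SVP in the gas phase on the substituted carbon at oxygen path, 13.2 kcal/mol, is lower than that on the substituted carbon at carbon path, 15.8 kcal/mol. Then the width of the gap. The blind forecast of 2.0 kcal/mol for the gap by which the substituted carbon at oxygen path would lie below the other, both barriers taken in electronic energy above the separated molecules at ωB97M-V/def2-TZVP//B3LYP-D3(BJ)/def2-SVP in the gas phase, came out 0.6 kcal/mol too small, which counts as a hit.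

With both barriers in hand I walk each path to its saddle point. By bond order is meant the Wiberg bond order in the IAO basis, at B3LYP-D3(BJ)/def2-SVP. At either transition state the reacting atoms form a ring of five atoms. I take the substituted carbon at carbon path. Its saddle point shows C8-C4 at 2.16 Å and O2-C6 at 2.12 Å at the transition state of the substituted carbon at carbon path. C8-C4 has covered 36% of the way to its product bond order, and O2-C6 has covered 29% of the way to its product bond order. I turn to the substituted carbon at oxygen path. Its saddle point shows C8-C6 at 2.14 Å and O2-C4 at 2.20 Å at the transition state of the substituted carbon at oxygen path. C8-C6 has covered 37% of the way to its product bond order, and O2-C4 has covered 26% of the way to its product bond order. Where do the two saddle points stand on their paths? The transition state is early in both paths.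

Where does that leave the fork? The substituted carbon at oxygen path is favoured over the substituted carbon at carbon path, of the paths computed. Placed side by side, the barrier in electronic energy above the separated molecules at ωB97M-V/def2-TZVP//B3LYP-D3(BJ)/def2-SVP in the gas phase of the substituted carbon at carbon path lies 2.6 kcal/mol above that of the substituted carbon at oxygen path.

Now the two products. The reaction energy in electronic energy between the separate, relaxed molecules of the two sides at ωB97M-V/def2-TZVP//B3LYP-D3(BJ)/def2-SVP in the gas phase on the substituted carbon at carbon path, -47.4 kcal/mol, is higher than that on the substituted carbon at oxygen path, -51.9 kcal/mol.

One pair of barriers remains. The barrier in electronic energy above the separated molecules at B3LYP-D3(BJ)/def2-SVP in the gas phase on the substituted carbon at carbon path, 10.8 kcal/mol, is higher than that on the substituted carbon at oxygen path, 7.8 kcal/mol.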